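Bonds to make and break in `CC(C)C[C:4](=[CH2:1])[CH-:8][N+:7]#[C:2]C>>CC(C)C[C:4]1=[CH:8][N:7]=[C:2](C)[CH2:1]1`: C2-C1 forms between the two ends of the chain, and no bond breaks outright. Along the chain, C4-C1 drops to a single bond, C8-C4 rises to a double bond, and C2-N7 drops from a triple to a double bond. The reactant is an open-chain molecule, neutral overall, that carries two formal charges next to each other: plus on N7, minus on C8. C1 is the terminal methylene carbon, with two hydrogens and no other group. C4 holds the isobutyl group, C8 a single hydrogen, and C2 a methyl group. N7 bears no substituent beyond its two chain neighbours, C8 and C2. The product is a neutral five-membered ring of four carbons and one nitrogen. In that ring C1 is a methylene carbon bonded to both C2 and C4, while N7 and C8 have lost their formal charges.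

A card (a summary in numbers, counted over reactions of one class) of this reaction's class rests on 53 reactions that we have computed ourselves; each is, as drawn, a 1,5-electrocyclisation of a C-vinyl nitrile ylide; all of them start from a nitrile ylide with a prop-1-en-2-yl group on the carbanion carbon and a carbon group on the nitrile carbon, a C-vinyl nitrile ylide with methyl on the nitrile carbon and a group on the inner carbon of the vinyl group or a C-vinyl nitrile ylide with a para-substituted phenyl ring on the nitrile carbon. At ωB97M-V/def2-TZVP//B3LYP-D3(BJ)/def2-SVP in the gas phase, all energies are electronic; a barrier counts from the minimum at the reactant end of the path. The card's barriers have a median of 9.9 kcal/mol; eight of ten lie between 9.1 kcal/mol and 10.8 kcal/mol. Tried on its own members, each left out in turn, the median of the others misses the calculated barrier by 0.6 kcal/mol on the mean; 100% of these estimates lie within two kcal/mol. Without this reaction in the count the card's median, its estimate, is 9.9 kcal/mol. Calculated, this reaction's barrier is 9.1 kcal/mol. This reaction's barrier falls at the lower edge of the span of eight of ten of the card's barriers, within 0.1 kcal/mol of that end. The estimate missed by 0.8 kcal/mol, too high; that is larger than the card's mean error of 0.6 kcal/mol. At the saddle point, the card has C2-C1 between 2.43 Å and 2.46 Å in eight of ten reactions and estimates 2.45 Å; calculated: 2.45 Å.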